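A: The forecaster could see the structures, the bonds that change and the question asked. It could see none of the calculated numbers. The step as drawn is `c1c(CC)[c:1]([O-:3])c(SC[C@H](CN[C@@H]2COc3c(SC2)cccc3)C)cc1.C=C[CH2:7][Br:6]>>c1cc2c(OC[C@@H](NC[C@H](C)CSc3cccc([c:1]3[O:3][CH2:7]C=C)CC)CS2)cc1.[Br-:6]`

B: Read the drawing for me.

A: O3 carries the negative charge and is bonded to the ring carbon C1. The two ring carbons next to C1 carry an ethyl group and a sulfur atom with its long side chain. C7 is the methylene carbon of the allyl bromide, bonded to Br6 and to the vinyl group. O3-C7 forms and C7-Br6 breaks. As drawn, the step is a substitution of halide by an aryloxide.

B: What did the forecaster make of the attacking oxygen?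

A: The forecaster reasoned that charge spread into the ring would make O3 a weak nucleophile and raise the central barrier. The sulfur substituent could spread that charge further. The forecaster judged that the two groups beside the oxygen would matter little at a primary carbon.

B: Anything pulling the other way?

A: The vinyl group beside C7 should lower the barrier, and bromide should too as a good leaving group. The forecaster assumed that an internal contact between O3 and the amine hydrogen would weaken as charge moved to bromide. It expected that loss to add to the barrier.

B: And the geometry?

A: The forecaster reasoned that a strong new carbon-oxygen bond and a stable bromide would make the step exothermic, with a somewhat early transition state. It expected C7-Br6 to be stretched and O3-C7 to be long. The forecaster concluded with one figure for the barrier and one length for each changing bond.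

B: Then the calculation. What stands behind its numbers?

A: Both geometries and energies were produced by a neural network potential named OrbMol v2. Gas-phase free energy (low modes after Grimme, 298 K, 1 atm) is meant, measured from the two partners' complex, save where noted. GFN2-xTB yielded both the charges and the Wiberg bond orders.

B: How high is the step?

A: The calculation assigns it a barrier of 13.5 kcal/mol. The blind forecast of 12.0 kcal/mol for the barrier lies 1.5 kcal/mol under the calculated value. The path was traced from a single starting conformer.

B: Now the forming bond. What are its two pictures?

A: The product side has O3-C7 at 1.45 Å at the path's product end. The computed saddle point has O3-C7 at 2.08 Å in the transition structure. The forecast of 2.03 Å for O3-C7 is 0.05 Å shorter than the calculated value.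

B: How much bonding goes with that distance, and what of the oxygen's bond to the ring?

A: The same structure carries a bond order of 0.27 for O3-C7, beside a bond order of 1.31 for C1-O3.

B: What about the carbon and the bromine?

A: The saddle point holds O3-C7-Br6 at 163° in the transition state, and it shows a bond order of 0.44 for C7-Br6 at the transition state. On the reactant side the computation gives a C7-Br6 length of 1.98 Å in the path's first minimum, and the saddle point has a C7-Br6 distance of 2.50 Å at the saddle. The guess of 2.33 Å for C7-Br6 is 0.17 Å shorter than the calculated value. The potential was trained to match ωB97M-V with def2-TZVPD.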